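At the saddle point of this step, which of the bonds that have to change are really in motion?

The reaction as drawn is `CC(=O)N(C)[c:3]1nc[cH:8][n:1][n:5]1.c1csc([C:6]#[CH:2])c1>>CC(=O)N(C)[c:3]1nc[cH:8][c:6](-c2cccs2)[cH:2]1.[N:1]#[N:5]`. As drawn, from left to right, this step is a Diels-Alder reaction of a triazine or pyridazine with an alkyne in which dinitrogen leaves in the same kinetic step. From the saddle point the path followed at this level leads down to the aromatic ring and dinitrogen and passes the bicyclic adduct's geometry without stopping at a minimum.

To begin with the two molecules, partner A is `CC(=O)N(C)[c:3]1nc[cH:8][n:1][n:5]1`, which bears N1, C3, N5 and C8, and partner B is `[CH:2]#[C:6]c1cccs1`, which bears C2 and C6. Partner A is a six-membered ring with three nitrogen atoms. C3 carries an amide nitrogen that bears a methyl and an acetyl group, and C8 carries a hydrogen. These two carbons are linked across the ring through N5 and N1. In partner B, C2 is the end of the triple bond and holds a hydrogen, while C6 holds the thiophene ring.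

Comparing the two sides of the arrow, C3-C2 and C8-C6 form, C3-N5 and N1-C8 break, and N5 and N1 leave as dinitrogen. How do these four bonds share the work?

How long are they at the saddle point? The optimised structure has 2.08 Å for C3-C2 and 2.17 Å for C8-C6 and 1.40 Å for C3-N5 and 1.38 Å for N1-C8 at the transition state. The two ring bonds start out with C3-N5 at 1.35 Å at the reactant end of the path and N1-C8 at 1.33 Å.

How far has each bond come? Here by bond order is meant the Wiberg bond order in the IAO basis, by charge the IAO charge, at B3LYP-D3(BJ)/def2-SVP. Among the new bonds, C3-C2 has made 28% of its change in bond order at the transition state, and C8-C6 has made 25% of its change in bond order. In the ring, C3-N5 has made 15% of its change in bond order, and N1-C8 has made 15% of its change in bond order.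

Where does that place the saddle point between the two ends? On average the four forming and breaking bonds stand at 21% of their change in bond order, and the saddle point is early.

Do the bonds move in pairs? Along the path C3-C2 and C8-C6 change together, and along the path C3-N5 and N1-C8 change together. And how do the pairs relate? Along the path C3-C2 changes before C3-N5, and along the path C8-C6 changes before N1-C8. The path runs in two stages through a single transition state, with no minimum between them.

What moves in the crossing itself? The saddle point has a single imaginary frequency of 519i cm-1. C3-C2 makes up 52% of the stretching of the four forming and breaking bonds in the imaginary mode, and C8-C6 makes up 45% of the stretching of the four forming and breaking bonds in the imaginary mode. C3-N5 makes up 2% of the stretching of the four forming and breaking bonds in the imaginary mode, and N1-C8 makes up 1% of the stretching of the four forming and breaking bonds in the imaginary mode.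

Which partner gives electrons at this point? Partner B has given up 0.04 e of charge at the transition state, and partner A has taken up 0.04 e of charge at the transition state. Among the frontier orbitals, the gap from the HOMO of partner B to the LUMO of partner A at B3LYP-D3(BJ)/def2-SVP, 4.0 eV, is smaller than the gap from the HOMO of partner A to the LUMO of partner B at B3LYP-D3(BJ)/def2-SVP, 5.3 eV.

How high is the climb? For the energies, the level is ωB97M-V/def2-TZVP//B3LYP-D3(BJ)/def2-SVP in the gas phase, the energies are given in electronic energy and a barrier is counted from the separated molecules, unless something else is named. The calculation gives a barrier of 24.3 kcal/mol in electronic energy above the separated molecules at ωB97M-V/def2-TZVP//B3LYP-D3(BJ)/def2-SVP in the gas phase.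

What does it cost to bend each partner into shape, and what comes back from their contact? The 23.0 kcal/mol of electronic energy to distort partner A, the 15.2 kcal/mol of electronic energy to distort partner B and the electronic interaction energy of -16.7 kcal/mol between them add up to the barrier of 21.5 kcal/mol in electronic energy above the separated molecules at B3LYP-D3(BJ)/def2-SVP in the gas phase.

Where does the step end? Its close comes with a reaction energy that comes to -99.6 kcal/mol in electronic energy between the separate, relaxed molecules of the two sides at ωB97M-V/def2-TZVP//B3LYP-D3(BJ)/def2-SVP in the gas phase.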